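`CC(C)[C:7]#[N+:3][O-:6].OC[C:2]#[CH:1]`

Two bonds have to be made in this step, C7-C1 and O6-C2, and the drawing shows which atoms supply them. The reaction as drawn is `CC(C)[C:7]#[N+:3][O-:6].OC[C:2]#[CH:1]>>CC(C)[c:7]1[n:3][o:6][c:2](CO)[cH:1]1`. As drawn, from left to right, this step is a 1,3-dipolar cycloaddition of a nitrile oxide to an alkyne. C7 carries the isopropyl group and is joined by a triple bond to N3, which bears the formal positive charge. N3 in turn carries O6, the atom with the formal negative charge. C1 is the terminal carbon of the alkyne, with its hydrogen, and C2 carries the hydroxymethyl group. C7 is joined to C1 and O6 to C2, so the hydroxymethyl group ends up on the ring carbon next to O6. In the product C7, N3, O6, C2 and C1 make up a five-membered ring.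

The calculation locates a saddle point for this step, at which the reacting atoms form a ring of five atoms. That saddle point and the minima on both sides were optimised at B3LYP-D3(BJ)/def2-SVP in the gas phase, and each further level here is a single point on those structures. How high is the barrier at the level of the geometry, and what does the reaction energy come to? How far from those numbers does each other level stand?

Unless the sentence names something else, read every energy as electronic energy at B3LYP-D3(BJ)/def2-SVP in the gas phase and every barrier as measured from the separated molecules. The optimised structures give a 4.9 kcal/mol barrier above the separated molecules, in electronic energy at B3LYP-D3(BJ)/def2-SVP in the gas phase. For the step as a whole the calculation finds a reaction energy that comes to -83.4 kcal/mol between the separate, relaxed molecules of the two sides, in electronic energy at B3LYP-D3(BJ)/def2-SVP in the gas phase.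

What happens when the basis set stays and the functional changes? Here the step has a 5.2 kcal/mol barrier above the separated molecules, in electronic energy at PBE0-D3(BJ)/def2-SVP//B3LYP-D3(BJ)/def2-SVP in the gas phase. Between the two sides there is a reaction energy that comes to -91.2 kcal/mol between the separate, relaxed molecules of the two sides, in electronic energy at PBE0-D3(BJ)/def2-SVP//B3LYP-D3(BJ)/def2-SVP in the gas phase. With B3LYP-D3(BJ)/def2-SVP as the reference, PBE0-D3(BJ)/def2-SVP//B3LYP-D3(BJ)/def2-SVP moves the barrier, counted from the separated molecules, by no more than 0.3 kcal/mol, in electronic energy in the gas phase: the two values count as about the same.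

The next level changes the basis set of the one before. This single point yields an 8.3 kcal/mol barrier above the separated molecules, in electronic energy at PBE0-D3(BJ)/def2-TZVP//B3LYP-D3(BJ)/def2-SVP in the gas phase. The two sides are separated by a reaction energy that comes to -86.4 kcal/mol between the separate, relaxed molecules of the two sides, in electronic energy at PBE0-D3(BJ)/def2-TZVP//B3LYP-D3(BJ)/def2-SVP in the gas phase. With B3LYP-D3(BJ)/def2-SVP as the reference, PBE0-D3(BJ)/def2-TZVP//B3LYP-D3(BJ)/def2-SVP gives a barrier, counted from the separated molecules, that is 3.4 kcal/mol higher, in electronic energy in the gas phase.

Two levels remain, each with a functional of its own. One of them brings an 11.1 kcal/mol barrier above the separated molecules, in electronic energy at M06-2X/6-311+G(d,p)//B3LYP-D3(BJ)/def2-SVP in the gas phase. For the whole step it has a reaction energy that comes to -82.4 kcal/mol between the separate, relaxed molecules of the two sides, in electronic energy at M06-2X/6-311+G(d,p)//B3LYP-D3(BJ)/def2-SVP in the gas phase. With B3LYP-D3(BJ)/def2-SVP as the reference, M06-2X/6-311+G(d,p)//B3LYP-D3(BJ)/def2-SVP gives a barrier, counted from the separated molecules, that is 6.2 kcal/mol higher, in electronic energy in the gas phase.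

The last single point brings a 12.7 kcal/mol barrier above the separated molecules, in electronic energy at ωB97X-D/def2-TZVP//B3LYP-D3(BJ)/def2-SVP in the gas phase. Beside it stands a reaction energy that comes to -83.1 kcal/mol between the separate, relaxed molecules of the two sides, in electronic energy at ωB97X-D/def2-TZVP//B3LYP-D3(BJ)/def2-SVP in the gas phase. With B3LYP-D3(BJ)/def2-SVP as the reference, ωB97X-D/def2-TZVP//B3LYP-D3(BJ)/def2-SVP gives a barrier, counted from the separated molecules, that is 7.8 kcal/mol higher, in electronic energy in the gas phase.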